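`CS[C:3]1=[C:8](C)[C@@:2]2(C(F)(F)F)[C:6](=O)[O:10][C@@H:5]1[CH:11]=[CH:7]2>>O=[C:6]=[O:10].CS[c:3]1[cH:5][cH:11][cH:7][c:2](C(F)(F)F)[c:8]1C`

`CS[C:3]1=[C:8](C)[C@:2]2(F)[C:6](=O)[O:10][C@H:5]1[CH:11]=[CH:7]2>>O=[C:6]=[O:10].CS[c:3]1[cH:5][cH:11][cH:7][c:2](F)[c:8]1C`

The two reactions drawn here belong to one class: read from left to right, each is a retro-Diels-Alder loss of carbon dioxide from the bicyclic adduct of a 2-pyrone and an alkyne.

Same in both the trifluoromethyl member and the fluoro member: the cage. Bridgeheads C2 and C5 are joined by three two-atom bridges. One is the alkene C3-C8, with a methylthio group on C3 and a methyl group on C8. One is the alkene C7-C11, carrying just hydrogens. The third is the lactone bridge C6-O10, with the carbonyl on C6; C6 is bonded to C2 and O10 to C5. C5 carries a hydrogen.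

Bond changes, also the same in both: C2-C6 and C5-O10 break, and no bond forms between atoms that were apart. The lactone bridge leaves as carbon dioxide, made of C6, O10 and the carbonyl oxygen. The six atoms left behind, C2, C8, C3, C5, C11 and C7, are already a six-membered ring in the adduct, and that ring comes out as a benzene ring.

The one change is the group on C2: a trifluoromethyl group in the trifluoromethyl member, a fluorine atom in the fluoro member. It sits directly on a reacting atom, the bridgehead whose bond to C6 breaks. The methyl group on C8 is its neighbour, one atom along the ring.

Products for each member: carbon dioxide and a benzene ring with methylthio on C3, methyl on C8 and that member's group on C2.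

Gaps of 1.0 kcal/mol or less are left uncalled; either member's barrier starts from the reactant at its lowest located minimum; no structure is optimised anew in the solvent model: the geometries are the gas-phase ones; the barriers are given in electronic energy, all of them at B3LYP-D3(BJ)/def2-SVP.

The trifluoromethyl member's barrier stands at 16.3 kcal/mol and the fluoro member's at 14.7 kcal/mol in the gas phase; between the two lies a gap of 1.6 kcal/mol, the fluoro member being the lower.

The barriers in a conductor-like polarizable continuum model of toluene are 15.6 kcal/mol for the trifluoromethyl member and 13.9 kcal/mol for the fluoro member; the gap is 1.7 kcal/mol, and the lower barrier is the fluoro member's.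

The trifluoromethyl member's barrier moves by -0.7 kcal/mol from the gas phase to the conductor-like model of toluene, the fluoro member's by -0.8 kcal/mol; the gap, the fluoro member's barrier less the trifluoromethyl member's, goes from -1.6 kcal/mol to -1.7 kcal/mol: a move of 0.1 kcal/mol.

Over 329 counted pairs, made of 247 reactions of this class, a single barrier moves by a median of 0.5 kcal/mol, the gap of a pair by a median of 0.2 kcal/mol, signs left aside; eight of ten gaps stay within 0.4 kcal/mol; taken over the 129 pairs whose gap is called in the gas phase: the same order in the conductor-like model of toluene in 115, the other order in none, too close to call in 14; the class's count takes in this pair too.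

Where a further pair of the class comes in, the gap in the conductor-like model of toluene is estimated as the gap in the gas phase, plus or minus 0.4 kcal/mol in eight cases of ten; the barriers themselves move at least twice as far: 0.5 kcal/mol in the median against 0.2 kcal/mol; these numbers leave aside how near the continuum model comes to the truth.

With 0.1 kcal/mol, the move of this pair's gap lies within the allowance of 0.4 kcal/mol; the fluoro member has the lower barrier in the gas phase and in the conductor-like model of toluene alike: the order holds.

How often such an estimate holds was counted on some computed cases of the class; for further cases it may hold less often.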